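`C[C:7](=[S:4])[O:6][c:8]1ccc(Oc2ccccc2)cc1`

Bonds C8-S4 and C8-O6 are the two to account for in `C[C:7](=[S:4])[O:6][c:8]1ccc(Oc2ccccc2)cc1>>C[C:7]([S:4][c:8]1ccc(Oc2ccccc2)cc1)=[O:6]`: which of them is made, and which is broken? The step drawn here, read from left to right, is a 1,3 shift of an aryl group from oxygen to sulfur in O-aryl thiono compounds.

What is the molecule on the left? It is a thiono ester of acetic acid. C7 carries a methyl group, a double bond to S4 and a single bond to O6. O6 links C7 to C8, a carbon of a benzene ring. Para to C8, that ring bears a phenoxy group, whose oxygen leads on to a second benzene ring.

What is the molecule on the right? It is a thioester of acetic acid. Here C7 carries the methyl group, a double bond to O6 and a single bond to S4. S4 links C7 to C8, the ring carbon that held O6 on the left.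

Which bonds are new, and which are gone? C8-S4 forms and C8-O6 breaks, as C8 passes from O6 to S4. Between the two heteroatoms and C7, O6-C7 rises to a double bond and C7-S4 drops to a single bond.

What sits at the reacting atoms? C8 has two ring carbons as neighbours, and each of these bears a hydrogen. C7 is bonded to three atoms on both sides of the arrow: the methyl carbon, O6 and S4. All atoms are drawn with zero formal charge. S4 ends its chain on the left, held by its double bond to C7, and O6 takes that terminal place on the right.

The comparison is of electronic energies in the gas phase; one set of geometries, optimised at B3LYP-D3(BJ)/def2-SVP, serves both levels; by reaction energy is meant the difference between the reactant and the product, each at its lowest located minimum. For this step the calculation gives a reaction energy of -11.5 kcal/mol at M06-2X/def2-TZVP and of -12.6 kcal/mol at ωB97M-V/def2-TZVP; that is a shift of -1.1 kcal/mol. For this class (253 counted steps), the median shift is -1.2 kcal/mol and eight of ten fall between -1.5 kcal/mol and -1.1 kcal/mol; among those counted, this step lies at the upper end of that span. For a further step of this class, take 1.2 kcal/mol off its reaction energy at M06-2X/def2-TZVP to estimate the one at ωB97M-V/def2-TZVP; 0.3 kcal/mol is the margin, that span's farthest reach from its median; the margin is on the shift between the two levels alone, not on how accurate either level is. On this step: -11.5 kcal/mol less 1.2 kcal/mol gives -12.7 kcal/mol; at ωB97M-V/def2-TZVP the calculation gives -12.6 kcal/mol; the difference, 0.1 kcal/mol, is inside the margin; without the median shift the two values lie 1.1 kcal/mol apart.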